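`C1COC(/[CH:3]=[S+:7]/[O-:2])O1.FC(F)(F)[C:9]#[CH:5]>>FC(F)(F)[C:9]1=[CH:5][C@H:3](C2OCCO2)[S:7][O:2]1`

`CC(C)/[CH:3]=[S+:7]/[O-:2].FC(F)(F)[C:9]#[CH:5]>>CC(C)[C@H:3]1[S:7][O:2][C:9](C(F)(F)F)=[CH:5]1`

Each of the two reactions drawn here, read from left to right, is a 1,3-dipolar cycloaddition of a sulfine (a thiocarbonyl oxide) to an alkyne.

The 1,3-dioxolan-2-yl member and the isopropyl member use the same alkyne and the same reacting unit. The alkyne has a hydrogen on C5 and a trifluoromethyl group on C9. The sulfine unit is a chain of three atoms, C3, S7 and O2, drawn with a carbon-sulfur double bond, a formal plus charge on S7 and a formal minus charge on O2. In both members two new bonds form: C3-C5 and O2-C9. Nothing is drawn as breaking outright. C3-S7 drops to a single bond, and C5-C9, a triple bond in the alkyne, is a double bond in the product. Each product is a neutral five-membered ring, running C3, S7, O2, C9, C5 and back to C3. The one change between the members is the group on C3, an atom that takes part in a new bond. In the 1,3-dioxolan-2-yl member that group is a ring of three carbons and two oxygens, joined to C3 through the carbon between the oxygens. In the isopropyl member it is a carbon with two methyl groups and a hydrogen.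

No structure is optimised anew for the other kind of energy: geometries and harmonic frequencies are those of B3LYP-D3(BJ)/def2-SVP; at 1.0 kcal/mol or less a gap counts as too close to call; the level B3LYP-D3(BJ)/def2-SVP and the gas phase hold for every barrier here; the zero of both barriers is the separated molecules; for the free energies every molecule counts as an ideal gas at 1 atm and 298.15 K; the free energy, unlike the electronic energy, counts that two separate molecules give up free motion to reach one saddle point.

In electronic energy the calculation gives 7.7 kcal/mol for the 1,3-dioxolan-2-yl member and 9.2 kcal/mol for the isopropyl member, a gap of 1.5 kcal/mol with the 1,3-dioxolan-2-yl member as the lower.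

In free energy the barrier is 20.7 kcal/mol for the 1,3-dioxolan-2-yl member and 22.1 kcal/mol for the isopropyl member, a gap of 1.4 kcal/mol with the 1,3-dioxolan-2-yl member as the lower.

The 1,3-dioxolan-2-yl member's barrier moves by +13.0 kcal/mol from electronic energy to free energy, the isopropyl member's by +12.9 kcal/mol; taken as the isopropyl member's barrier less the 1,3-dioxolan-2-yl member's, the gap is +1.5 kcal/mol in electronic energy and +1.4 kcal/mol in free energy, a move of 0.1 kcal/mol.

Taking the counted pairs of the class together, 562 pairs of 457 reactions, the median size of a barrier's move is 13.5 kcal/mol, that of a gap's move 0.4 kcal/mol; 0.7 kcal/mol or less holds for eight of ten gaps; 276 of the pairs have a gap that is called in electronic energy: in free energy the order is kept in 221 of these, turned round in none and too close to call in 55; this pair is among those counted.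

As for a further pair of this class, the gap in electronic energy carries over to free energy as it is, within 0.7 kcal/mol in eight cases of ten; a single barrier is another matter: its median move, 13.5 kcal/mol, is at least twice the gap's, 0.4 kcal/mol; these numbers are on the change of the kind of energy alone, not on how true the harmonic treatment is.

This pair's own move of the gap, 0.1 kcal/mol, lies within the 0.7 kcal/mol of eight in ten; and the order stands: the lower barrier is the 1,3-dioxolan-2-yl member's in electronic energy and in free energy.

How often such an estimate holds was counted on some computed cases of the class; for further cases it may hold less often.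

Oxidised sulfur needs a larger basis than def2-SVP. B3LYP-D3(BJ)/def2-SVP puts the electronic barriers too low: on the same geometries ωB97M-V/def2-TZVP gives 18.1 kcal/mol for the 1,3-dioxolan-2-yl member and 19.2 kcal/mol for the isopropyl member.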